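A: Start with what the forecaster could see. It had the two drawn structures, `CC(C)CC#N` and `[C-]#[N+]CC(C)C`, the list of bonds that change, and the method and medium that would be used. It had no energy, no length and no geometry from any calculation.

B: And the drawings themselves say what?

A: An isobutyl group hangs on the carbon end of a cyano group. In the product the same group hangs on the nitrogen end, and the terminal carbon carries a formal negative charge next to a formally positive nitrogen. With labels the step is `CC(C)[CH2:6][C:8]#[N:2]>>CC(C)[CH2:6][N+:2]#[C-:8]`. C6-C8 breaks and C6-N2 forms. C6, C8 and N2 make a ring of three atoms at the transition state. Nothing else in the skeleton is touched.

B: How did the forecaster get from there to a barrier?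

A: The forecaster pictured C6 sliding across the cyano group while partly bonded to both of its atoms. The forecaster judged the starting isomer to be the more stable one, since it thought that the charge separation drawn in the product should cost energy. It reasoned that the backward shift of a saturated carbon through three centres would itself be costly. The forward barrier was expected to be that backward barrier plus the energy gap between the isomers.

B: And the place of the saddle point on the path?

A: The forecaster argued that an energy-consuming step should have a transition state that looks like its product. It therefore expected a late one.

B: That should colour the guessed lengths.

A: It did. The forecaster expected a bridged triangle skewed toward the product, with the new bond to nitrogen guessed as the shorter of the two. Both contacts were expected to be stretched, because the forecaster held that one electron pair would have to serve two partial bonds.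

B: Then the geometry. What does the saddle point look like?

A: The calculation gives 1.87 Å for C6-N2 and 1.83 Å for C6-C8 at the transition state. For reference, it gives C6-C8 measuring 1.46 Å at the reactant end of the path, and C6-N2 measuring 1.42 Å at the product end of the path. The stationary point carries a single imaginary frequency of 453i cm-1.

B: Lengths alone do not tell how much bonding is left. What about bond orders?

A: A convention is needed here: the charges are IAO charges and the bond orders are of Wiberg's kind, in the IAO basis, at B3LYP-D3(BJ)/def2-SVP. By that count the calculation finds a C6-N2 bond order of 0.44 at the transition state and a C6-C8 bond order of 0.52. As for the average, on average the two forming and breaking bonds stand at 47% of their change in bond order. The calculation also finds that along the path the bonds change in one stage.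

B: Does the migrating carbon change its charge on the way?

A: The calculation puts a charge of -0.27 e on C6 at the reactant end of the path and a charge of -0.12 e on C6 at the transition state. For the cyano carbon it puts a charge of 0.12 e on C8 at the reactant end of the path and a charge of -0.10 e on C8 at the transition state.

B: Now the energies. Counted from where, and by which method?

A: To fix that, barriers are counted from the minimum at the reactant end of the path; unless something else is named they are given in electronic energy, in the gas phase, at ωB97M-V/def2-TZVP//B3LYP-D3(BJ)/def2-SVP. The calculation gives a barrier of 58.6 kcal/mol in electronic energy above the minimum at the reactant end of the path at ωB97M-V/def2-TZVP//B3LYP-D3(BJ)/def2-SVP in the gas phase. For the two isomers it gives a reaction energy of 20.6 kcal/mol in electronic energy between the minima at the two ends of the path at ωB97M-V/def2-TZVP//B3LYP-D3(BJ)/def2-SVP in the gas phase.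

B: How does the barrier depend on the functional?

A: The calculation shows that on this one geometry the barrier in electronic energy above the minimum at the reactant end of the path in the gas phase comes to 63.6 kcal/mol at B3LYP-D3(BJ)/def2-SVP, 59.4 kcal/mol at M06-2X/def2-TZVP and 58.6 kcal/mol at ωB97M-V/def2-TZVP.

B: Then go through the guesses one at a time. The barrier?

A: On the height, the blind forecast of 60.0 kcal/mol for the barrier in electronic energy above the minimum at the reactant end of the path at ωB97M-V/def2-TZVP//B3LYP-D3(BJ)/def2-SVP in the gas phase came out 1.4 kcal/mol too high, which counts as a hit.

B: The bond to nitrogen?

A: For that contact, the blind forecast of 1.78 Å for C6-N2 at the transition state came out 0.09 Å too short, which counts as a hit.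

B: The bond to the cyano carbon?

A: There, the forecast of 1.88 Å for C6-C8 came out 0.05 Å too long, which counts as a hit.

B: And the place of the saddle point?

A: On that item, the blind forecast that the transition state would be late does not hold: the saddle point is central.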